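Look at what the reacting atoms carry in this step, `COc1ccc(/[CH:3]=[CH:1]/[CH2:7][S:2][C:5]#[N:6])cc1>>COc1ccc([C@H:3]([CH:1]=[CH2:7])[N:6]=[C:5]=[S:2])cc1`: C3 bears a benzene ring with a methoxy group para to it, and S2 bears the cyano carbon C5. The step drawn here, read from left to right, is a [3,3]-sigmatropic rearrangement of an allylic cyanate or thiocyanate to an isocyanate or isothiocyanate.

What do you have on the left? An allylic thiocyanate: the methylene carbon C7 is bonded to S2, and C5 holds a triple bond to N6. C7 is also joined to C1, and C1 holds a double bond to C3, drawn trans, with the benzene ring and C7 on opposite sides. And on the right? An allylic isothiocyanate, in which C1 and C7 make up a vinyl group on C3. Which bond is new? N6-C3 forms. Which one is gone? S2-C7 breaks. What happens to the bonds between them? C5-S2 rises to a double bond, and C7-C1 rises to a double bond. N6-C5 drops from a triple to a double bond, and C1-C3 drops to a single bond. In the product, C3 carries four different groups: hydrogen, the benzene ring, the vinyl group and N6. You see it drawn as a defined stereocentre. The six atoms C3, C1, C7, S2, C5 and N6 make up the ring of the transition state.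

Both levels are run on one set of geometries, from B3LYP-D3(BJ)/def2-SVP; a reaction energy is the difference between the reactant and the product, each at its lowest located minimum; the comparison is of electronic energies in the gas phase. The reaction energy of this step is -6.2 kcal/mol at B3LYP-D3(BJ)/def2-SVP, -0.8 kcal/mol at ωB97M-V/def2-TZVP; the shift is +5.4 kcal/mol. For this class (378 counted steps), the shift has a median of +5.6 kcal/mol, eight of ten from +2.3 kcal/mol to +8.8 kcal/mol; this step is among those counted and lies inside that span. For a further step in this class, add 5.6 kcal/mol to its reaction energy at B3LYP-D3(BJ)/def2-SVP to estimate the one at ωB97M-V/def2-TZVP; 3.3 kcal/mol is the margin (how far that span reaches from its median); the margin tells how well the one level can stand in for the other in this class, not how accurate either is. For this step the rule yields -6.2 kcal/mol plus 5.6 kcal/mol, that is -0.6 kcal/mol; the calculation at ωB97M-V/def2-TZVP has -0.8 kcal/mol; the two values lie 0.2 kcal/mol apart, inside the margin.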